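`O[C:8](O)=[O:2].C/[N:5]=[CH:9]\O`

Two bonds have to be made here: C9-C8 forms and N5-O2 forms. Two others change their drawn order: C9-N5 drops to a single bond and C8-O2 drops to a single bond. What has to be known about the partners? One is `[O:2]=[C:8](O)O`, in which C8 carries two hydroxyl groups beside its double bond to O2. The other is `C/[N:5]=[CH:9]\O`, in which N5 carries a methyl group and C9 carries a hydroxyl group. What comes out is `C[N:5]1[O:2][C:8](O)(O)[C@H:9]1O`. As drawn, that product links N5, O2, C8 and C9 in a four-membered ring, and both hydroxyl groups stay on C8 while the third stays on C9.

What lies between these structures? The calculation locates a saddle point at which the reacting atoms form a ring of four atoms. That saddle point and the minima on both sides were optimised at B3LYP-D3(BJ)/def2-SVP in the gas phase, and every other level named here is a single point on those geometries. A sceptic now has two things to ask. How high is the barrier? And how much of the figure belongs to the level at which the energy is taken?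

One convention has to stand ahead of any energy: unless something else is named, an energy here is an electronic energy at B3LYP-D3(BJ)/def2-SVP in the gas phase, and a barrier is counted from the separated molecules.

The shifts come ahead of the barriers themselves. What does the dispersion term do on its own? For this step, at B3LYP-D3(BJ)/def2-SVP, in electronic energy, the D3(BJ) dispersion term lowers the barrier, counted from the separated molecules, by 4.8 kcal/mol. What happens at a different level, with the structures left in place? For the same saddle point, in electronic energy in the gas phase, the change from B3LYP-D3(BJ)/def2-SVP to M06-2X/def2-TZVP//B3LYP-D3(BJ)/def2-SVP raises the barrier, counted from the separated molecules, by 7.7 kcal/mol. The same question goes to one remaining level, and for this step, in electronic energy in the gas phase, the change from B3LYP-D3(BJ)/def2-SVP to ωB97M-V/def2-TZVP//B3LYP-D3(BJ)/def2-SVP raises the barrier, counted from the separated molecules, by 4.1 kcal/mol.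

A shift still leaves open what the barrier itself comes to. How high is it at the level of the geometry? The step faces a barrier in electronic energy above the separated molecules at B3LYP-D3(BJ)/def2-SVP in the gas phase that comes to 87.6 kcal/mol. What figure stands behind the dispersion piece of the story? The same step shows a barrier in electronic energy above the separated molecules at B3LYP/def2-SVP//B3LYP-D3(BJ)/def2-SVP in the gas phase that comes to 92.4 kcal/mol. What stands at the next level named? Here the step carries a barrier in electronic energy above the separated molecules at M06-2X/def2-TZVP//B3LYP-D3(BJ)/def2-SVP in the gas phase that comes to 95.3 kcal/mol. And at the remaining level? The step then shows a barrier in electronic energy above the separated molecules at ωB97M-V/def2-TZVP//B3LYP-D3(BJ)/def2-SVP in the gas phase that comes to 91.7 kcal/mol.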